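Which bonds change between the named atoms of this reaction, and what does each reacting atom bear in the products? The groups on and next to the reacting atoms can be read off the reaction as drawn: `[BH3-:4][NH3+:3].C/[N:2]=[CH:7]/c1ccncc1>>[BH2:4][NH2:3].C[NH:2][CH2:7]c1ccncc1`. The step drawn here, read from left to right, is a transfer of two hydrogens from an amine borane to an imine.

The amine borane `[BH3-:4][NH3+:3]` has two heavy atoms: B4 is bonded to N3, and each of them carries three hydrogens. B4 bears a formal negative charge and N3 a formal positive charge. H4 is one of the three hydrogens on B4, and H3 is one of the three on N3. The other two hydrogens on each of these atoms stay in place.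

The imine `C/[N:2]=[CH:7]/c1ccncc1` has a double bond between N2 and C7. Besides C7, N2 carries a methyl group, and it bears no hydrogen. C7 carries one hydrogen and a six-membered pyridine ring, bonded through the ring carbon opposite the ring nitrogen. As drawn, the methyl group and the ring stand on opposite sides of the double bond. Neither N2 nor C7 bears a formal charge.

Two bonds break, H3-N3 and B4-H4. Two bonds form, H3-N2 and H4-C7. H3 thus passes from nitrogen to nitrogen, and H4 passes from boron to carbon. C7-N2 drops to a single bond.

In the amine `C[NH:2][CH2:7]c1ccncc1`, N2 now bears one hydrogen beside its methyl group, and C7 bears two hydrogens beside the ring. In `[BH2:4][NH2:3]`, B4 and N3 each bear two hydrogens, and the drawing gives neither a formal charge.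

In this class two molecules meet at the saddle point; level, geometries and harmonic frequencies: B3LYP-D3(BJ)/def2-SVP, gas phase; both barriers count from the separated molecules. The energy that vibrations keep at absolute zero, the zero-point energy, differs between starting point and saddle point: that difference is added. In electronic energy 6.8 kcal/mol, with zero-point energy 5.0 kcal/mol: this reaction's correction comes to -1.8 kcal/mol. 49 reactions of the class are counted: their median correction is -1.3 kcal/mol, and four of five run from -1.9 kcal/mol to -0.8 kcal/mol. What to try on a further reaction of the class: take off 1.3 kcal/mol, allow a margin of 0.6 kcal/mol; at least four cases in five stayed inside that. Here: 6.8 kcal/mol less 1.3 kcal/mol leaves 5.5 kcal/mol, against 5.0 kcal/mol computed: 0.5 kcal/mol apart, inside the margin.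

How often such an estimate holds was counted on some computed cases of the class; for further cases it may hold less often.

On the same geometries the more reliable ωB97M-V/def2-TZVP gives this step an electronic barrier of 13.9 kcal/mol.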